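How far along its path does the saddle point of this step lie, and where does that place it among the steps of its class?

Let us start with what sits at the reacting atoms, beginning with the diazo compound `CC(=O)[CH:2]=[N+:4]=[N-:6]`. Its carbon C2 carries one hydrogen and an acetyl group, so a carbonyl carbon stands right next to C2. C2 is doubly bonded to N4, which has the formal positive charge, and N4 is doubly bonded to the terminal N6, which has the formal negative charge. Now the alkene `CCO[C:1](C)=[CH2:9]`. Its carbon C1 carries an ethoxy group, attached through oxygen, and a methyl group, and it has no hydrogen. The other alkene carbon, C9, is a methylene end with two hydrogens. Written as one reaction, the two molecules give a single product: `CC(=O)[CH:2]=[N+:4]=[N-:6].CCO[C:1](C)=[CH2:9]>>CCO[C@@:1]1(C)[N:6]=[N:4][C@H:2](C(C)=O)[CH2:9]1`.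

The step drawn here, read from left to right, is a 1,3-dipolar cycloaddition of a diazo compound to an alkene.

Follow the atoms across the arrow. Two bonds form. The new bond C2-C9 joins the carbon bearing the acetyl group to the methylene end of the alkene, and the new bond N6-C1 joins the terminal nitrogen to the carbon bearing the ethoxy and methyl groups. No bond breaks as drawn. C2-N4 drops to a single bond, and C9-C1 drops to a single bond. The bond between N4 and N6 is drawn double on both sides of the arrow. The formal charges on N4 and N6 are absent from the product as drawn.

Now walk around the product. From C1 you pass N6, N4, C2 and C9 and return to C1, so a five-membered ring has closed. C1 holds the ethoxy group, the methyl group, N6 and C9. C2 holds its hydrogen, the acetyl group, N4 and C9. C9 is a ring methylene between C1 and C2. Both C1 and C2 are stereocentres, and the product is drawn as one stereoisomer.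

At the saddle point the reacting atoms form a ring of five atoms, and the carbonyl of the acetyl group is s-cis to the reacting double bond C2-N4. The calculation followed the path from that saddle point down to both ends. How far have C2-C9 and N6-C1 come at that point?

Energies are electronic, at B3LYP-D3(BJ)/def2-SVP in the gas phase, counted from the complex of the two partners; how far a bond has come means the share made of its change in Wiberg bond order between the path's two ends. 26.5 kcal/mol up to the saddle point, -19.4 kcal/mol from end to end of the path. At the saddle point C2-C9 measures 2.20 Å (bond order 0.38) and N6-C1 measures 2.22 Å (bond order 0.31). At the saddle point the two forming bonds have come 36% of their way on the mean; its class, 657 steps computed alike, has a median of 34%, with eight of ten from 27% to 39%: this step lies inside that span. Of these steps the half with a reaction energy of -23.3 kcal/mol or under has its saddle points at a median of 32%, the other half at 37%: in this class the bonds have come less far at the saddle points of the more downhill steps; this step is of the less downhill half. Three classes computed alike, in the order of their median reaction energies, each with that median and with the median of how far the bonds have come at its saddle points: a 1,3-dipolar cycloaddition of a sulfine (a thiocarbonyl oxide) to an alkyne, 405 steps: -57.5 kcal/mol, 30%; this step's class, 657 steps: -23.3 kcal/mol, 34%; a retro-Diels-Alder loss of an alkyne from a 7-oxanorbornadiene to a furan, 90 steps: +11.2 kcal/mol, 60%. A next step of this step's class has 7 points to allow for around the class's median: eight of ten or more of its steps keep within that; less far the more downhill that next step is. For steps of this kind the more reliable ωB97M-V/def2-TZVP puts the reaction energy about 8 kcal/mol lower than B3LYP-D3(BJ)/def2-SVP does, which would make it about -27 kcal/mol for this step. At ωB97M-V/def2-TZVP the median reaction energy for this step's class would be about -31 kcal/mol in place of -23.3 kcal/mol. At ωB97M-V/def2-TZVP the median reaction energy for the 1,3-dipolar cycloaddition of a sulfine to an alkyne would be about -50 kcal/mol in place of -57.5 kcal/mol.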